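Question: for the step `F[C:3]([CH:8]=[CH2:7])=[CH2:1].CC(=O)OC[CH:6]=[O:9]>>CC(=O)OC[C@@H:6]1[CH2:1][C:3](F)=[CH:8][CH2:7][O:9]1`, how high is the barrier and how large is the reaction energy at each level of theory applied to a common set of optimised structures?

The ring of reacting atoms at the saddle point has six atoms, running C1, C3, C8, C7, O9, C6 and back to C1, and its shape is exo, with acetoxymethyl as the reference group. The diene `[CH2:7]=[CH:8][C:3](=[CH2:1])F` brings four of these atoms, C1, C3, C8 and C7, and carries its fluorine on C3. The aldehyde `CC(=O)OC[CH:6]=[O:9]` brings C6 and O9, and the acetoxymethyl group stands on C6. Two bonds form: C1-C6 is a new bond between the methylene end beside the fluorine-bearing carbon and the carbonyl carbon, and C7-O9 is a new bond between the other methylene end and the carbonyl oxygen. In the drawn product, C1-C3, C8-C7 and C6-O9 each drop to a single bond, and C3-C8 rises to a double bond. The product `CC(=O)OC[C@@H]1CC(F)=CCO1` is a six-membered ring with one oxygen, the fluorine on the ring double bond and the acetoxymethyl group on the carbon beside the oxygen. The step drawn here, read from left to right, is a hetero-Diels-Alder reaction of a diene with a heterodienophile.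

The saddle point and the minima on both sides were optimised at B3LYP-D3(BJ)/def2-SVP, and each other level is a single point on those geometries. Two questions are open. How high is the barrier at the level of the optimisation, and what reaction energy belongs to it? How far from those numbers does each other level stand? Unless something else is named, an energy here is an electronic energy at B3LYP-D3(BJ)/def2-SVP in the gas phase and a barrier is counted from the separated molecules.

For the climb from the two molecules to the saddle point, the calculation gives an 18.6 kcal/mol barrier in electronic energy above the separated molecules at B3LYP-D3(BJ)/def2-SVP in the gas phase. The step as a whole comes to a -28.5 kcal/mol reaction energy in electronic energy between the separate, relaxed molecules of the two sides at B3LYP-D3(BJ)/def2-SVP in the gas phase.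

For the saddle point, the first single point yields a 24.9 kcal/mol barrier in electronic energy above the separated molecules at B3LYP/6-31G(d)//B3LYP-D3(BJ)/def2-SVP in the gas phase. Between the two ends of the step stands a -21.7 kcal/mol reaction energy in electronic energy between the separate, relaxed molecules of the two sides at B3LYP/6-31G(d)//B3LYP-D3(BJ)/def2-SVP in the gas phase. Set against B3LYP-D3(BJ)/def2-SVP, B3LYP/6-31G(d)//B3LYP-D3(BJ)/def2-SVP raises the barrier, counted from the separated molecules, by 6.3 kcal/mol; both barriers are in electronic energy in the gas phase.

Two single points remain. The saddle point now comes out with a 21.9 kcal/mol barrier in electronic energy above the separated molecules at ωB97X-D/def2-SVP//B3LYP-D3(BJ)/def2-SVP in the gas phase. The two ends of the step are separated by a -34.0 kcal/mol reaction energy in electronic energy between the separate, relaxed molecules of the two sides at ωB97X-D/def2-SVP//B3LYP-D3(BJ)/def2-SVP in the gas phase. Set against B3LYP-D3(BJ)/def2-SVP, ωB97X-D/def2-SVP//B3LYP-D3(BJ)/def2-SVP raises the barrier, counted from the separated molecules, by 3.3 kcal/mol; both barriers are in electronic energy in the gas phase.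

The last single point assigns the saddle point a 24.3 kcal/mol barrier in electronic energy above the separated molecules at ωB97M-V/def2-TZVP//B3LYP-D3(BJ)/def2-SVP in the gas phase. For the step as a whole, the calculation arrives at a -27.7 kcal/mol reaction energy in electronic energy between the separate, relaxed molecules of the two sides at ωB97M-V/def2-TZVP//B3LYP-D3(BJ)/def2-SVP in the gas phase. Set against B3LYP-D3(BJ)/def2-SVP, ωB97M-V/def2-TZVP//B3LYP-D3(BJ)/def2-SVP raises the barrier, counted from the separated molecules, by 5.7 kcal/mol; both barriers are in electronic energy in the gas phase.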